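Start with what the drawing settles: `C/[CH:2]=[CH:9]/[CH:1]=[CH2:6].COC[C:4](C)=[S:7]>>COC[C@@:4]1(C)[C@H:2](C)[CH:9]=[CH:1][CH2:6][S:7]1`. Partner A is `[CH2:6]=[CH:1]/[CH:9]=[CH:2]/C`, which bears C1, C2, C6 and C9, and partner B is `COC[C:4](C)=[S:7]`, which bears C4 and S7. C2 carries a methyl group, and C6 is a methylene end. C4 carries a methyl group and a methoxymethyl group, and S7 is doubly bonded to C4. As drawn, from left to right, this step is a hetero-Diels-Alder reaction of a diene with a thiocarbonyl compound.

Two bonds form, C2-C4 and C6-S7, and a six-membered ring closes around S7. C4-S7 drops to a single bond. C2-C9 and C1-C6 drop to single bonds, and C9-C1 rises to a double bond. The drawing stops there. Does an intermediate lie on the way? How far apart do the reacting atoms stand at the top of the path? Which partner gives electrons? How high is the climb, and where does it end?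

Take the intermediate to begin with. The path has a single stage, and the optimised saddle point has a single imaginary frequency of 358i cm-1. Its reacting atoms form a ring of six atoms, in an exo arrangement.

What are the distances at that point? The optimised structure has C2-C4 at 2.41 Å and C6-S7 at 2.36 Å at the transition state. The finished ring has a C2-C4 distance of 1.57 Å at the product end of the path and a C6-S7 distance of 1.85 Å.

A distance is one yardstick, and a sceptic asks for a second. Charges are IAO charges and bond orders are Wiberg bond orders in the IAO basis, at B3LYP-D3(BJ)/def2-SVP. How far has each new bond come on that scale? C2-C4 has covered 31% of the way to its product bond order at the transition state, and C6-S7 has covered 43% of the way to its product bond order. Where, then, does the saddle point lie between the two ends? On average the two forming bonds stand at 37% of their change in bond order, and this is an early transition state.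

Which way do the electrons go? Partner A has given up 0.12 e of charge at the transition state, and partner B has taken up 0.12 e of charge at the transition state. The orbitals can be asked the same question: the gap from the HOMO of partner B to the LUMO of partner A at B3LYP-D3(BJ)/def2-SVP, 5.1 eV, is larger than the gap from the HOMO of partner A to the LUMO of partner B at B3LYP-D3(BJ)/def2-SVP, 4.1 eV.

Now the height. The level is ωB97M-V/def2-TZVP//B3LYP-D3(BJ)/def2-SVP in the gas phase, the energies are given in free energy (low modes after Grimme, 1 M) and a barrier is counted from the separated molecules, unless something else is named. The climb comes out as a barrier that comes to 28.2 kcal/mol in free energy (low modes after Grimme, 1 M) above the separated molecules at ωB97M-V/def2-TZVP//B3LYP-D3(BJ)/def2-SVP in the gas phase.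

What does it cost to bend each partner into shape, and what do the bent partners give back? The 16.1 kcal/mol of electronic energy to distort partner A, the 8.7 kcal/mol of electronic energy to distort partner B and the electronic interaction energy of -17.3 kcal/mol between them add up to the barrier of 7.5 kcal/mol in electronic energy above the separated molecules at B3LYP-D3(BJ)/def2-SVP in the gas phase.

Where does the step end? The calculation arrives at a -21.9 kcal/mol reaction energy in free energy (low modes after Grimme, 1 M) between the separate, relaxed molecules of the two sides at ωB97M-V/def2-TZVP//B3LYP-D3(BJ)/def2-SVP in the gas phase.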